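Let us start with the bonds, and here is the step as drawn: `Fc1ccccc1C[C:8]#[CH:9].C1CO[BH:2]O1>>Fc1ccccc1C[C:8](=[CH2:9])[B:2]1OCCO1`. C8-B2 forms, C9-H2 forms and B2-H2 breaks; C8-C9, drawn triple on the left, is drawn double on the right. As drawn, from left to right, this step is a hydroboration of an alkyne by a free monomeric borane, boron and hydrogen adding to one side over four centres. Partner A is `[CH:9]#[C:8]Cc1ccccc1F`, which bears C8 and C9, and partner B is `[BH:2]1OCCO1`, which bears H2 and B2.

Now we look at what sits around these atoms. C8 carries a methylene group, and that methylene links it to a benzene ring with fluorine on the neighbouring ring carbon. C9 is the end of the chain and carries one hydrogen of its own. On the other side, B2 carries H2 and is bonded to two oxygens. A two-carbon bridge joins those oxygens. Partner B is a ring of five atoms. Reading the right-hand side, boron ends up on C8, the carbon with the methylene group, and H2 ends up on C9, which then bears two hydrogens.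

That leaves us with open questions. Which partner gives electrons as the two meet? How long are the three reacting bonds at the saddle point? How far has each come, and how high is the climb?

We begin with the electrons and set the two frontier pairings side by side: the gap from the HOMO of partner A to the LUMO of partner B at B3LYP-D3(BJ)/def2-SVP, 7.6 eV, is larger than the gap from the HOMO of partner B to the LUMO of partner A at B3LYP-D3(BJ)/def2-SVP, 7.2 eV. Bond orders are Wiberg bond orders in the IAO basis and charges are IAO charges, at B3LYP-D3(BJ)/def2-SVP. On the charges, partner A has given up 0.19 e of charge at the transition state, and partner B has taken up 0.19 e of charge at the transition state. Beside that we place one atom at both points: C9 with a charge of -0.23 e at the reactant end of the path and C9 with a charge of -0.08 e at the transition state.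

Now the geometry. The optimised structure has 1.76 Å for C8-B2 and 1.65 Å for C9-H2 and 1.28 Å for B2-H2. Against those we set B2-H2 at 1.20 Å at the reactant end of the path, C8-B2 at 1.56 Å at the product end of the path and C9-H2 at 1.09 Å.

How far has each bond come? C8-B2 has made 54% of its change in bond order at the transition state, C9-H2 has made 20% of its change in bond order, and B2-H2 has made 34% of its change in bond order. Which of the two new bonds has come further? C8-B2 is further along than C9-H2 at the transition state, and the bond order of C9-H2 at the transition state, 0.19, is smaller than that of C8-B2, 0.53. Where between the two ends does the saddle point lie? On average the three forming and breaking bonds stand at 36% of their change in bond order at the transition state, and the transition state is early. Is there a stop on the way from one end to the other? The path runs in one stage.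

Only now do we turn to energies. Here the level is ωB97M-V/def2-TZVP//B3LYP-D3(BJ)/def2-SVP in the gas phase, energies are told in electronic energy and a barrier is measured from the complex of the two partners, save where something else is named. The calculation gives a 40.8 kcal/mol barrier above the complex of the two partners, in electronic energy at ωB97M-V/def2-TZVP//B3LYP-D3(BJ)/def2-SVP in the gas phase. Where does the step end? It ends with a reaction energy that comes to -42.3 kcal/mol between the minima at the two ends of the path, in electronic energy at ωB97M-V/def2-TZVP//B3LYP-D3(BJ)/def2-SVP in the gas phase.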